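Let us put the step on the board and read the groups around the reacting atoms: `CC[C:8]#[N+:7][CH2-:3].C[C:1]#[C:5]c1cccnc1>>CC[C:8]1=[N:7][CH2:3][C:5](c2cccnc2)=[C:1]1C`. On the left, C8 carries an ethyl group and is bonded to N7, and N7 is bonded to the methylene end C3. The drawing puts a positive formal charge on N7 and a negative one on C3. In the other molecule, C1 carries a methyl group and C5 carries a pyridine ring, so both ends of the alkyne are substituted. As drawn, from left to right, this step is a 1,3-dipolar cycloaddition of a nitrile ylide to an alkyne. Partner A is `[CH2-:3][N+:7]#[C:8]CC`, which bears C3, N7 and C8, and partner B is `C[C:1]#[C:5]c1cccnc1`, which bears C1 and C5.

What has to happen to the drawing? Two new bonds form, C8-C1 and C3-C5. The bonds C1-C5 and N7-C8 are drawn triple on the left and double on the right. The formal charges are gone on the right, and the product, `CCC1=NCC(c2cccnc2)=C1C`, holds a five-membered ring.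

Now we can ask what the structures alone suggest. The forecaster reasoned that the pyridine ring should polarise the alkyne so that a nucleophilic end would prefer C1. The forecaster judged the drawn pairing of the methylene end C3 with C5 to be a mismatch, which is probably mistaken, since the nucleophilic end of a simple nitrile ylide is usually the nitrile carbon, here C8. The forecaster expected C8-C1 to be the shorter contact at the transition state and the further along of the two. The forecaster reasoned that the pyridine ring next to C5 would hold the C3-C5 contact back. The forecaster argued that substituents on both alkyne ends and the supposedly mismatched pairing should raise the barrier of this reactive dipole.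

Let us stop at the saddle point. The optimised structure has C8-C1 at 2.34 Å and C3-C5 at 2.61 Å at the transition state. The forecast of 2.25 Å for C8-C1 turned out 0.09 Å too short, which counts as a hit. For the methylene contact, the forecast of 2.45 Å for C3-C5 turned out 0.16 Å too short.

How far has each bond come? We need a yardstick here: the bond orders are of Wiberg's kind, in the IAO basis and the charges are IAO charges, at B3LYP-D3(BJ)/def2-SVP. The saddle point carries a C8-C1 bond order of 0.24 at the transition state and a C3-C5 bond order of 0.16. C8-C1 has covered 22% of the way to its product bond order, and C3-C5 has covered 16% of the way to its product bond order. On average the two forming bonds stand at 19% of their change in bond order, and the transition state is early. Along the path the bonds change in one stage, with a synchronicity of 0.84 at the transition state. The blind forecast that C8-C1 would be further along than C3-C5 at the transition state has the numbers leaning in its favour: they put C8-C1 ahead, though not by enough on every measure for a firm call.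

So how high is the climb? The setting, unless another is named: electronic energy, ωB97M-V/def2-TZVP//B3LYP-D3(BJ)/def2-SVP, the gas phase, with a barrier measured from the separated molecules. Our calculation arrives at a barrier that comes to 9.1 kcal/mol in electronic energy above the separated molecules at ωB97M-V/def2-TZVP//B3LYP-D3(BJ)/def2-SVP in the gas phase. As for the height, the blind forecast of 12.0 kcal/mol for the barrier in electronic energy above the separated molecules at ωB97M-V/def2-TZVP//B3LYP-D3(BJ)/def2-SVP in the gas phase turned out 2.9 kcal/mol too high.

What does it cost to bend each partner into shape, and what comes back from their contact? The 9.1 kcal/mol of electronic energy to distort partner A, the 7.8 kcal/mol of electronic energy to distort partner B and the electronic interaction energy of -11.1 kcal/mol between them add up to the barrier of 5.8 kcal/mol in electronic energy above the separated molecules at B3LYP-D3(BJ)/def2-SVP in the gas phase.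

Where does the step end? We close the board with a -95.0 kcal/mol reaction energy in electronic energy between the separate, relaxed molecules of the two sides at ωB97M-V/def2-TZVP//B3LYP-D3(BJ)/def2-SVP in the gas phase.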